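`C[C:1](C)([OH:8])[C@H:4](N)[C:7](N)=O`

At the reactant end of the path, before any bond has started to change, C1 carries two methyl groups and the hydroxyl oxygen O8. C1 is joined to C4, and C4 carries an amino group, one hydrogen and the amide carbon C7. The reaction as drawn is `C[C:1](C)([OH:8])[C@H:4](N)[C:7](N)=O>>C[C:1](C)([C:7](N)=O)[C@@H:4](N)[OH:8]`. On the right-hand side C1 and C4 are still joined, but two partners have changed places: C7 now stands on C1, and O8 stands on C4, which keeps its amino group. The hydroxyl group and the amide group have traded carbons. Read off the two structures, C1-C7 and C4-O8 form, while C4-C7 and C1-O8 break. C1, C4, C7 and O8 are the atoms that carry all of this. At the transition state these reacting atoms form a ring of four atoms.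

Two conventions come in here. Barriers are counted from the minimum at the reactant end of the path; unless something else is named they are given in electronic energy, in the gas phase, at B3LYP-D3(BJ)/def2-SVP. Throughout, the bond orders are of Wiberg's kind, in the IAO basis.

The atoms to look at on the climb are C4 and C7, and then C1 and O8, the two pairs whose bonds must go. At 26% of the stretch of the path in which the bonds change the electronic energy at B3LYP-D3(BJ)/def2-SVP in the gas phase is 65.3 kcal/mol above the minimum at the reactant end of the path, with C1-C7 at 2.50 Å (bond order 0.03), C4-O8 at 2.34 Å (0.02), C4-C7 at 2.06 Å (0.60), C1-O8 at 1.88 Å (0.68).

Where does the transition state lie? The transition state lies at 51% of the stretch of the path in which the bonds change.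

And how do the four bonds stand at that point? At 51% of the stretch of the path in which the bonds change the electronic energy at B3LYP-D3(BJ)/def2-SVP in the gas phase is 92.6 kcal/mol above the minimum at the reactant end of the path, with C1-C7 at 2.28 Å (bond order 0.24), C4-O8 at 2.15 Å (0.19), C4-C7 at 2.31 Å (0.22), C1-O8 at 2.14 Å (0.23).

How high is that saddle point? The calculation puts the climb at a 92.6 kcal/mol barrier in electronic energy above the minimum at the reactant end of the path at B3LYP-D3(BJ)/def2-SVP in the gas phase, beside a 98.4 kcal/mol barrier in electronic energy above the minimum at the reactant end of the path at ωB97M-V/def2-TZVP//B3LYP-D3(BJ)/def2-SVP in the gas phase.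

How do the breaking bonds compare with the forming ones at the transition state? C1-O8 is further along than C1-C7 at the transition state, and at the transition state, C4-C7 is further along than C4-O8.

And the two breaking bonds, compared with each other? C1-O8 and C4-C7 are about equally far along at the transition state.

How much of the whole change in bond order has been made by then? The four forming and breaking bonds have made 49% of their change in bond order at the transition state, on average: by that measure (under 40% early, over 60% late) it is central; where it lies on the way, in per cent of the stretch, is another measure.

Do the bonds change together or one after the other? Along the path C4-C7 changes before C1-C7, and along the path C4-O8 lags behind C1-O8.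

What of the two bonds that form, C1-C7 and C4-O8: do they change together or one after the other? Along the path C1-C7 and C4-O8 change together.

The atoms to look at now are C1 and C7, and then C4 and O8, the pairs that make up the two new bonds. At 96% of the stretch of the path in which the bonds change the electronic energy at B3LYP-D3(BJ)/def2-SVP in the gas phase is 28.0 kcal/mol above the minimum at the reactant end of the path, with C1-C7 at 1.80 Å (bond order 0.81), C4-O8 at 1.67 Å (0.81), C4-C7 at 2.61 Å (0.01), C1-O8 at 2.44 Å (0.02). The point at 96% of that stretch is not the path's end: its energy stands 29.4 kcal/mol above the minimum at the product end of the path. For the reaction as drawn, the computed value is a reaction energy of -1.4 kcal/mol in electronic energy between the minima at the two ends of the path at B3LYP-D3(BJ)/def2-SVP in the gas phase.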